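Look at the reactant with me, `NC(=O)c1c[cH:9][cH:6][cH:4][c:3]1[O:7][CH2:5][CH:8]=[CH2:11]`. What sits on the reacting atoms? O7 is an ether oxygen that links ring carbon C3 to the methylene C5 of an allyl group, and C5 is joined to C8, which carries a double bond to the terminal methylene C11. On the other side of C3 the six-membered carbon ring bears a primary amide group. C4, the other neighbour of C3, bears only a hydrogen, and C6 and C9 continue the ring from there.

Now read the product, `NC(=O)C1=C[CH:9]=[CH:6][C@H:4]([CH2:11][CH:8]=[CH2:5])[C:3]1=[O:7]`. Which bonds have to change? C4-C11 forms, and O7-C5 breaks. C3-O7 rises to a double bond, so the ether oxygen ends as a ketone oxygen. C5-C8 rises to a double bond, while C8-C11 drops to a single bond, so the allyl group is now attached through its other end. C4 has become a carbon with four single bonds, one of them to hydrogen.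

What does the saddle point look like? Six of the eight labelled atoms, C3, C4, C11, C8, C5 and O7, form a ring there, in a chair shape, and a bond that changes lies outside that ring.

The saddle point and the minima on both sides were optimised at B3LYP-D3(BJ)/def2-SVP, and every other level is a single point on those geometries. You need one convention for the energies: what follows is electronic energy at B3LYP-D3(BJ)/def2-SVP in the gas phase wherever nothing else is named, with each barrier counted from the reactant at its lowest located minimum.

How does the barrier of this one step differ when you keep the geometries and change the level? And what does the reaction energy do? Take the shifts one level after another. To begin, going from B3LYP-D3(BJ)/def2-SVP to B3LYP/6-31G(d)//B3LYP-D3(BJ)/def2-SVP, in electronic energy in the gas phase, raises the barrier, counted from the reactant at its lowest located minimum, by 3.2 kcal/mol. Next, going from B3LYP-D3(BJ)/def2-SVP to PBE0-D3(BJ)/def2-SVP//B3LYP-D3(BJ)/def2-SVP, in electronic energy in the gas phase, raises the barrier, counted from the reactant at its lowest located minimum, by 3.5 kcal/mol. Then, going from B3LYP-D3(BJ)/def2-SVP to ωB97X-D/6-311+G(d,p)//B3LYP-D3(BJ)/def2-SVP, in electronic energy in the gas phase, raises the barrier, counted from the reactant at its lowest located minimum, by 6.0 kcal/mol. With the triple-zeta basis set, going from B3LYP-D3(BJ)/def2-SVP to ωB97X-D/def2-TZVP//B3LYP-D3(BJ)/def2-SVP, in electronic energy in the gas phase, raises the barrier, counted from the reactant at its lowest located minimum, by 7.3 kcal/mol. Finally, going from B3LYP-D3(BJ)/def2-SVP to ωB97M-V/def2-TZVP//B3LYP-D3(BJ)/def2-SVP, in electronic energy in the gas phase, raises the barrier, counted from the reactant at its lowest located minimum, by 7.2 kcal/mol.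

Now the barriers themselves: with the saddle point and the minima on both sides kept as optimised at B3LYP-D3(BJ)/def2-SVP, the barrier in electronic energy above the reactant at its lowest located minimum in the gas phase comes to 28.7 kcal/mol at B3LYP-D3(BJ)/def2-SVP, 31.9 kcal/mol at B3LYP/6-31G(d), 32.2 kcal/mol at PBE0-D3(BJ)/def2-SVP, 35.9 kcal/mol at ωB97M-V/def2-TZVP, 34.7 kcal/mol at ωB97X-D/6-311+G(d,p) and 36.0 kcal/mol at ωB97X-D/def2-TZVP.

How do the two sides of the step compare in energy? At the geometry's own level the calculation finds a reaction energy of 6.4 kcal/mol in electronic energy between the separate, relaxed molecules of the two sides at B3LYP-D3(BJ)/def2-SVP in the gas phase. The first single point yields a reaction energy of 6.7 kcal/mol in electronic energy between the separate, relaxed molecules of the two sides at B3LYP/6-31G(d)//B3LYP-D3(BJ)/def2-SVP in the gas phase. Next you have a reaction energy of 5.8 kcal/mol in electronic energy between the separate, relaxed molecules of the two sides at PBE0-D3(BJ)/def2-SVP//B3LYP-D3(BJ)/def2-SVP in the gas phase. After that comes a reaction energy of 4.1 kcal/mol in electronic energy between the separate, relaxed molecules of the two sides at ωB97X-D/6-311+G(d,p)//B3LYP-D3(BJ)/def2-SVP in the gas phase. Beside it stands a reaction energy of 5.2 kcal/mol in electronic energy between the separate, relaxed molecules of the two sides at ωB97X-D/def2-TZVP//B3LYP-D3(BJ)/def2-SVP in the gas phase. The remaining level returns a reaction energy of 5.7 kcal/mol in electronic energy between the separate, relaxed molecules of the two sides at ωB97M-V/def2-TZVP//B3LYP-D3(BJ)/def2-SVP in the gas phase.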